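In the reaction `N[c:7]1[n:2]o[c:1](O)[cH:4]1>>N[C:7]1=[CH:4][C@:1]2(O)O[N:2]12`, an amino group sits on C7, a hydroxy group on C1 and a single hydrogen on C4, the carbon between them. A carbon-nitrogen bond forms, an aromatic carbon-carbon bond becomes a double bond, an aromatic carbon-carbon bond becomes a single bond, an aromatic carbon-nitrogen bond becomes a single bond, an aromatic carbon-oxygen bond becomes a single bond and an aromatic nitrogen-oxygen bond becomes a single bond: this pattern the step shares with the other members of its class, steps that start from one molecule, all from two public data sets, all recomputed alike. In the steps of one class the same bonds change and the same ones share an atom; the members have at most 10 non-hydrogen atoms. The reactant is a five-membered aromatic ring of C1, C4, C7, N2 and one oxygen, in which that oxygen stands between C1 and N2. N2 carries no substituent and is joined to C7 and to the ring oxygen. C1 carries its hydroxy group beside the ring oxygen, and C7 carries its amino group beside N2. The one bond that forms is C1-N2, a link across the ring between two atoms that are not neighbours in the reactant. C7-C4 rises to a double bond. C1-C4 drops to a single bond, and C7-N2 drops to a single bond. The product `N[C:7]1=[CH:4][C@:1]2(O)O[N:2]12` is a fused bicycle: the new C1-N2 bond is shared by a three-membered ring with the oxygen and a four-membered ring with C4 and C7. C1 now bears four single bonds, to the hydroxy group, the ring oxygen, C4 and N2, and N2 bears three, to C1, C7 and the oxygen. Geometries from B3LYP-D3(BJ)/def2-SVP; on them electronic energies in the gas phase, barriers from the minimum at the reactant end of the path. The barrier of this step: 76.4 kcal/mol at B3LYP/def2-SVP; 76.9 kcal/mol at B3LYP-D3(BJ)/def2-SVP; the move, +0.5 kcal/mol. In its class, 33 steps computed alike, the same change comes to +0.4 kcal/mol in the median and to between 0.0 kcal/mol and +0.7 kcal/mol in eight of ten: this step lies inside that span. The class's median move is small, +0.4 kcal/mol, so it is the allowance that counts; the barrier at B3LYP-D3(BJ)/def2-SVP of a next step computed alike is estimated by its barrier at B3LYP/def2-SVP with the class's median added, give or take 0.4 kcal/mol: the sum lay that near in eight of ten or more of the steps counted. With nothing added this step's barriers at B3LYP/def2-SVP and at B3LYP-D3(BJ)/def2-SVP lie 0.5 kcal/mol apart; once the median is added the distance is 0.1 kcal/mol (the sum: 76.8 kcal/mol): within the allowance. The 33 steps counted include this step.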